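`C#C[C:5](C)([OH:3])[O:7][C:8](C)=O`

The bonds to make and break here all run among four labelled atoms, C5, O3, O7 and C8, in this drawing: `C#C[C:5](C)([OH:3])[O:7][C:8](C)=O>>C#C[C:5](C)=[O:7].C[C:8](=O)[OH:3]`. What changes in this step is this: a carbon-oxygen bond forms, two carbon-oxygen bonds break and a carbon-oxygen single bond becomes a double bond; the class of this step holds steps that start from one molecule, taken from two public data sets and computed anew, that share one pattern of such changes with it. The sorting looks at the changing bonds and at which of them share an atom, at nothing beyond in the molecule; the members hold up to 10 non-hydrogen atoms.

The starting molecule, `C#C[C:5](C)([OH:3])[O:7][C:8](C)=O`, is an open chain built around C5, a carbon with no hydrogen on it. C5 bears four groups: a methyl group, an ethynyl group, the hydroxyl oxygen O3 and the oxygen O7. That makes two singly bonded oxygens on one carbon, one of them a free hydroxyl and the other part of an ester. O7 links C5 to C8, the carbonyl carbon of an acetyl group, and C8 also bears a methyl group and a carbonyl oxygen. The reacting atoms are therefore two carbons and two oxygens, all in one molecule, and all three structures are drawn neutral.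

In this step, O3-C8 forms, while C5-O3 and O7-C8 break, and C5-O7 rises to a double bond. At the saddle point the reacting atoms form a ring of four atoms, running C5, O3, C8, O7. One molecule gives two: a ketone, `C#C[C:5](C)=[O:7]`, with its new carbonyl at C5, and acetic acid, `C[C:8](=O)[OH:3]`, where C8 now bears O3 as its hydroxyl oxygen.

The two barriers told here count from the minimum at the reactant end of the path; in this class one molecule passes through the saddle point; all at B3LYP-D3(BJ)/def2-SVP, geometries and harmonic frequencies too, as an ideal gas at 298.15 K and 1 atm. Three terms lead from the electronic barrier to the free energy of activation: zero-point energy, thermal enthalpy, and minus the temperature times the entropy, each as a change. This step's barrier is 43.6 kcal/mol in electronic energy and 41.9 kcal/mol in free energy: a correction of -1.7 kcal/mol. -2.1 kcal/mol is the median correction over 110 of the class's steps, and -3.4 kcal/mol to -0.9 kcal/mol holds four in five of them; the step told here lies inside that range. On a further step of the class take 2.1 kcal/mol off the electronic barrier and keep a margin of 1.3 kcal/mol: that held in at least four of five counted steps. Here: 43.6 kcal/mol less 2.1 kcal/mol leaves 41.5 kcal/mol, against 41.9 kcal/mol computed: 0.4 kcal/mol apart, inside the margin.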